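The ylide `[CH2-:9]/[N+:1](C)=[CH:3]\[C:8](C)=O` carries an acetyl group on C3 and a methyl group on N1, and C9 is a methylene end. The alkene `C/[CH:2]=[CH:4]\OC(F)(F)F` carries a methyl group on C2 and a trifluoromethoxy group on C4. The reaction as drawn is `C/[N+:1]([CH2-:9])=[CH:3]/[C:8](C)=O.C/[CH:2]=[CH:4]\OC(F)(F)F>>C[N:1]1[CH2:9][C@@H:2](C)[C@@H:4](OC(F)(F)F)[C@@H:3]1[C:8](C)=O`. As drawn, from left to right, this step is a 1,3-dipolar cycloaddition of an azomethine ylide to an alkene. C3-C4 and C9-C2 are the new bonds. The product `CC(=O)[C@H]1[C@H](OC(F)(F)F)[C@H](C)CN1C` holds a five-membered ring that contains the nitrogen.

The forecaster reasoned that the acetyl group on C3 should spread the negative charge of the dipole and leave a less reactive ylide. It reasoned that the trifluoromethyl group should pull on the oxygen at C4 and leave the alkene only mildly activated. The cis arrangement on the alkene was expected to add a cost and slow the step. The forecaster concluded that these features should hold the step back. The forecaster reasoned that trading two pi bonds for two sigma bonds should make the step strongly downhill. It expected the lost conjugation between the ylide and the acetyl group to temper that gain.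

The saddle point studied here is endo, with the carbonyl of the acetyl group s-cis to the N1-C3 double bond of the ylide. Unless the sentence names something else, read every energy as electronic energy at ωB97M-V/def2-TZVP on geometries from B3LYP-D3(BJ)/def2-SVP in the gas phase and every barrier as measured from the separated molecules. For this saddle point the calculation gives a barrier of 6.9 kcal/mol in electronic energy above the separated molecules at ωB97M-V/def2-TZVP//B3LYP-D3(BJ)/def2-SVP in the gas phase. The blind forecast of 14.0 kcal/mol for the barrier in electronic energy above the separated molecules at ωB97M-V/def2-TZVP//B3LYP-D3(BJ)/def2-SVP in the gas phase proved 7.1 kcal/mol too high.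

With zero-point motion included, the step has a barrier of 8.3 kcal/mol in electronic energy with zero-point energy above the separated molecules at ωB97M-V/def2-TZVP//B3LYP-D3(BJ)/def2-SVP in the gas phase. The enthalpy of activation is the heat content of the saddle point minus that of the starting molecules: electronic energy plus zero-point and thermal energy plus the pressure-volume term. For this kind of energy the step shows a barrier of 7.8 kcal/mol in enthalpy above the separated molecules at ωB97M-V/def2-TZVP//B3LYP-D3(BJ)/def2-SVP in the gas phase. Free energy brings a barrier of 21.8 kcal/mol in free energy (harmonic, 1 atm) above the separated molecules at ωB97M-V/def2-TZVP//B3LYP-D3(BJ)/def2-SVP in the gas phase. The treatment of low modes after Grimme leaves a barrier of 22.5 kcal/mol in free energy (low modes after Grimme, 1 atm) above the separated molecules at ωB97M-V/def2-TZVP//B3LYP-D3(BJ)/def2-SVP in the gas phase. Taken at the molar standard state, the harmonic treatment gives a barrier of 19.9 kcal/mol in free energy (harmonic, 1 M) above the separated molecules at ωB97M-V/def2-TZVP//B3LYP-D3(BJ)/def2-SVP in the gas phase and the treatment of low modes gives a barrier of 20.6 kcal/mol in free energy (low modes after Grimme, 1 M) above the separated molecules at ωB97M-V/def2-TZVP//B3LYP-D3(BJ)/def2-SVP in the gas phase.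

All of these are counted from the separated molecules. The two partners also form a complex at the reactant end of the path. That minimum is a starting point of its own. Here the step has a barrier of 13.7 kcal/mol in electronic energy above the complex of the two partners at ωB97M-V/def2-TZVP//B3LYP-D3(BJ)/def2-SVP in the gas phase. The same starting point with low modes after Grimme gives a barrier of 15.9 kcal/mol in free energy (low modes after Grimme, 1 atm) above the complex of the two partners at ωB97M-V/def2-TZVP//B3LYP-D3(BJ)/def2-SVP in the gas phase. Counted from the complex of the two partners the barrier in electronic energy at B3LYP-D3(BJ)/def2-SVP in the gas phase is 9.1 kcal/mol higher than counted from the separated molecules. The depth of the complex is no sharp number here: in a double-zeta basis close partners borrow each other's basis functions, and that lowers both the complex and the transition state by a few kcal/mol against the separated molecules.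

Now for where the step leads. The step comes out with a reaction energy that comes to -40.7 kcal/mol in electronic energy between the minima at the two ends of the path at B3LYP-D3(BJ)/def2-SVP in the gas phase. It also carries a reaction energy that comes to -48.5 kcal/mol in electronic energy between the minima at the two ends of the path at ωB97M-V/def2-TZVP//B3LYP-D3(BJ)/def2-SVP in the gas phase. Its balance stands at a reaction energy that comes to -57.7 kcal/mol in electronic energy between the separate, relaxed molecules of the two sides at ωB97M-V/def2-TZVP//B3LYP-D3(BJ)/def2-SVP in the gas phase. The blind forecast of -38.0 kcal/mol for the reaction energy in electronic energy between the separate, relaxed molecules of the two sides at ωB97M-V/def2-TZVP//B3LYP-D3(BJ)/def2-SVP in the gas phase proved 19.7 kcal/mol too high.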